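Look at which groups sit on the reacting atoms in `C/[CH:5]=[CH:4]/[CH-:6][N+:9](c1cc(F)cc(F)c1)=[CH2:2]>>C[C@@H:5]1[CH2:2][N:9](c2cc(F)cc(F)c2)[CH:6]=[CH:4]1`. The step drawn here, read from left to right, is a 1,5-electrocyclisation of a C-vinyl azomethine ylide. What do you find at the two ends of the chain of five atoms? At one end stands C2, a methylene end double-bonded to N9. At the other stands C5, which carries a methyl group and one hydrogen and is double-bonded to C4. What lies between them? N9 bears the formal positive charge and a phenyl ring with fluorine at both meta positions. C6, bonded to N9, carries one hydrogen and the formal negative charge, and C4, bonded to C6, carries one hydrogen. Which bond is new? C2-C5 forms. What becomes of the others? N9-C2 drops to a single bond, C4-C5 drops to a single bond, and C6-C4 rises to a double bond. And the product? You get a five-membered ring with N9 in it and no formal charges. C5 is now a stereocentre, drawn in one configuration. Barriers are told in electronic energy, at B3LYP-D3(BJ)/def2-SVP; each barrier stands above the reactant at its lowest located minimum; every structure stays as optimised in the gas phase; a solvent model changes the energy alone. For this step the calculation gives a barrier of 8.3 kcal/mol in a conductor-like polarizable continuum model of acetonitrile and of 8.0 kcal/mol in the SMD (solvation model based on density) continuum model of acetonitrile, and the shift is -0.3 kcal/mol. Taking the 169 counted steps of the class together, a median shift of -0.5 kcal/mol is found, and a span of -0.6 kcal/mol to -0.3 kcal/mol for eight of ten; this step is one of the counted; it lies at the upper edge of that span. For a further step that belongs to this class, to get the barrier in the SMD model of acetonitrile, take 0.5 kcal/mol off the one in the conductor-like model of acetonitrile; the margin that goes with the estimate is 0.2 kcal/mol, the farthest that the span runs from its median; that margin is on the change of model alone. On the present step 8.3 kcal/mol less 0.5 kcal/mol comes out at 7.8 kcal/mol; in the SMD model of acetonitrile the calculation finds 8.0 kcal/mol; the gap, 0.2 kcal/mol, lies inside the margin; with nothing taken off the gap would be 0.3 kcal/mol.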